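`C[Si](C)(C)C[N+:5]([C-:7](C)[CH:8]=[CH2:3])=[CH2:1]`

Student: In this ring closure I change only the group on nitrogen. What changes along with it?

Tutor: What does one group on N5 do to the barrier for making the C1-C3 bond? Begin with the drawing. The (trimethylsilyl)methyl member reacts as `C[Si](C)(C)C[N+:5]([C-:7](C)[CH:8]=[CH2:3])=[CH2:1]>>C[Si](C)(C)C[N:5]1[C:7](C)=[CH:8][CH2:3][CH2:1]1`. The cyanomethyl member starts from `C=C[C-](C)[N+](=C)CC#N` and ends as `CC1=CCCN1CC#N`.

Read the reactant atom by atom. N5 carries a formal plus charge and C7 a formal minus charge, and the product carries neither. C1 is the methylene end on N5, and C3 is the methylene end of the alkene on C7, which also bears a methyl group. C1-C3 forms. Each product holds a ring of five atoms. Its members are N5, C1, C3, C8 and C7. C7-C8 rises to a double bond, while C8-C3 and N5-C1 each drop to a single bond.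

Now the change itself. In both members a methylene carbon joins the varied group to N5. Behind that carbon stands the trimethylsilyl unit in one member and the cyano group in the other. N5 is bonded to C1, one end of the new bond, and the group sits on N5, next to that end.

Does the barrier move when this group is changed? Does the new bond stand at a different point at the transition state? What happens at its far end, on C3? And where does the step finish?

Take the barrier. Here the level is ωB97M-V/def2-TZVP//B3LYP-D3(BJ)/def2-SVP in the gas phase, energies are told in electronic energy and a barrier is measured from the reactant at its lowest located minimum, save where something else is named. On that footing, going from the (trimethylsilyl)methyl member to the cyanomethyl member lowers the barrier in electronic energy above the reactant at its lowest located minimum at ωB97M-V/def2-TZVP//B3LYP-D3(BJ)/def2-SVP in the gas phase by 3.8 kcal/mol, from 11.3 kcal/mol to 7.5 kcal/mol.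

Now look at each member's transition state. For what comes next, bond orders are Wiberg bond orders in the IAO basis and charges are IAO charges, at B3LYP-D3(BJ)/def2-SVP. As for the position on the path, the transition state is early in both members.

The group stands beside C1, and the question begins there. How far has C1-C3 come in each member, and what charge sits on C1? The two members are about the same in the share of its change in bond order that C1-C3 has made and the charge on C1, all at the transition state.

Move across the new bond to its other end, C3. The charge on C3 at the transition state of the (trimethylsilyl)methyl member, -0.36 e, is more negative than that at the transition state of the cyanomethyl member, -0.33 e.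

Where does each step finish, once the ring is closed? The reaction energy in electronic energy between the reactant and the product, each at its lowest located minimum at ωB97M-V/def2-TZVP//B3LYP-D3(BJ)/def2-SVP in the gas phase for the cyanomethyl member, -53.7 kcal/mol, is lower than that for the (trimethylsilyl)methyl member, -43.5 kcal/mol.

One more look at the two barriers, this time from the method that gave the geometries: the barrier in electronic energy above the reactant at its lowest located minimum at B3LYP-D3(BJ)/def2-SVP in the gas phase for the (trimethylsilyl)methyl member, 12.9 kcal/mol, is higher than that for the cyanomethyl member, 9.6 kcal/mol.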